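`C=[C:5]=[N:7][C:1](C)(N)[O:6]C`

Which bonds change in this step, what stands at the reacting atoms, and how high is the barrier? C5-O6 has to be made and C1-O6 has to be broken in the reaction `C=[C:5]=[N:7][C:1](C)(N)[O:6]C>>C=[C:5](/[N:7]=[C:1](\C)N)[O:6]C`. What is called its class here: steps of two public data sets, computed anew, whose bonds form, break and change in order between the same elements and in the same pattern as this one's. The reactant is a neutral open-chain molecule with two cumulated double bonds: an unlabelled terminal methylene carbon is double-bonded to C5, and C5 is double-bonded to N7. C5 carries no further substituent. N7 has a single bond to C1 and carries no hydrogen. C1 is a saturated carbon with four different neighbours: N7, a methyl group, an amino group and O6. O6 is the oxygen of a methoxy group, and its second bond goes to the methyl carbon of that group. Two bonds among the reacting atoms change in order as drawn: C5-N7 drops to a single bond, and C1-N7 rises to a double bond. The methylene carbon on C5, the methyl and amino groups on C1 and the methyl group on O6 keep their bonds as drawn. The product is again an open chain, and what is new in it is the C5-O6 bond: C5 now bears the methylene group, the methoxy oxygen O6 and N7, while C1 now bears the methyl group, the amino group and a double bond to N7. At the saddle point the reacting atoms C1, N7, C5 and O6 form a ring of four atoms. Electronic energies in the gas phase, barriers from the minimum at the reactant end of the path; both levels on geometries from B3LYP-D3(BJ)/def2-SVP. From M06-2X/def2-TZVP to ωB97M-V/def2-TZVP this step's barrier goes from 40.6 kcal/mol to 36.8 kcal/mol: by -3.8 kcal/mol. Among the 72 steps of its class computed alike the median move is -3.7 kcal/mol; between -4.5 kcal/mol and -2.5 kcal/mol lie eight of ten: this step lies inside that span. A next step of this class computed alike: its barrier at M06-2X/def2-TZVP plus the class's median, give or take 1.2 kcal/mol, is what to expect at ωB97M-V/def2-TZVP: it held in eight of ten or more of these steps. On this step itself 40.6 kcal/mol with the median added gives 36.9 kcal/mol, 0.1 kcal/mol from the 36.8 kcal/mol at ωB97M-V/def2-TZVP: within that allowance; taken as it is, the barrier at M06-2X/def2-TZVP misses that at ωB97M-V/def2-TZVP by 3.8 kcal/mol; this step is one of the 72 steps counted.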